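Let us begin with the frontier orbitals, and for that you need the two molecules: partner A is `[O-:1][N+:6]#[C:7]Cl`, which bears O1, N6 and C7, and partner B is `N#CC/[N:4]=[CH:5]/c1ccccc1`, which bears N4 and C5. On one side you have the HOMO of partner A at -7.2 eV at B3LYP-D3(BJ)/def2-SVP, with the LUMO of partner A at -0.7 eV at B3LYP-D3(BJ)/def2-SVP. On the other side you have the HOMO of partner B at -7.1 eV at B3LYP-D3(BJ)/def2-SVP, with the LUMO of partner B at -1.9 eV at B3LYP-D3(BJ)/def2-SVP. Which pairing of a filled and an empty orbital lies closer? The gap from the HOMO of partner A to the LUMO of partner B at B3LYP-D3(BJ)/def2-SVP, 5.3 eV, is smaller than the gap from the HOMO of partner B to the LUMO of partner A at B3LYP-D3(BJ)/def2-SVP, 6.5 eV.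

Now look at the drawing: `Cl[C:7]#[N+:6][O-:1].N#CC/[N:4]=[CH:5]/c1ccccc1>>N#CC[N:4]1[C:7](Cl)=[N:6][O:1][C@H:5]1c1ccccc1`. The step drawn here, read from left to right, is a 1,3-dipolar cycloaddition of a nitrile oxide to an imine.

What can you read off the structures? C7 carries the chlorine and is bonded to N6, and N6 carries O1. In the other molecule, C5 bears the phenyl ring and a hydrogen, while N4 bears a methylene group with the cyano group on it. Which bonds are new? Two bonds form, C7-N4 and O1-C5. N4-C5 drops to a single bond, and N6-C7 drops from a triple to a double bond. The product holds a ring of five atoms.

For what comes next, the charges are IAO charges and the bond orders are of Wiberg's kind, in the IAO basis, at B3LYP-D3(BJ)/def2-SVP. How far have C7-N4 and O1-C5 come at the saddle point? The optimised structure shows C7-N4 at 2.06 Å and O1-C5 at 2.48 Å at the transition state. Compare the other end of the path, with a C7-N4 distance of 1.38 Å at the product end of the path and an O1-C5 distance of 1.43 Å. And the bond orders? The bond order of O1-C5 at the transition state, 0.15, is smaller than that of C7-N4, 0.31. Where on the path does that place the saddle point? On average the two forming bonds stand at 21% of their change in bond order at the transition state. In the calculation, the transition state is early.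

Which partner gives electrons? Partner B has given up 0.08 e of charge at the transition state, and partner A has taken up 0.08 e of charge at the transition state.

Now you need energies. Unless something else is named, an energy here is an electronic energy at ωB97M-V/def2-TZVP on geometries from B3LYP-D3(BJ)/def2-SVP in the gas phase, and a barrier is counted from the complex of the two partners. What does it cost to bend each partner into shape? The electronic distortion energy of partner B at B3LYP-D3(BJ)/def2-SVP in the gas phase, 2.7 kcal/mol, is smaller than that of partner A, 15.6 kcal/mol. Against that cost stands an electronic interaction energy of -16.5 kcal/mol between the two distorted partners at the transition state at B3LYP-D3(BJ)/def2-SVP in the gas phase. How high is the barrier, then? The calculation gives a 14.2 kcal/mol barrier in electronic energy above the complex of the two partners at ωB97M-V/def2-TZVP//B3LYP-D3(BJ)/def2-SVP in the gas phase. And where does the step end? It closes with a -43.2 kcal/mol reaction energy in electronic energy between the minima at the two ends of the path at ωB97M-V/def2-TZVP//B3LYP-D3(BJ)/def2-SVP in the gas phase.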